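In the step `C[C:5]([CH:8]=[C:6]=O)=[C:1](C)C>>C[C:5]12[C:6](=O)[CH:8]1[C:1]2(C)C`, the reactant carries one methyl group on C5 and two on C1, while C8, next to C5, bears a single hydrogen. The class of this step gathers steps that start from one molecule, drawn from a public data set and recomputed alike, in each of which, as here, two carbon-carbon bonds form and two carbon-carbon double bonds become single bonds. For the class it counts which bonds change and which of them share an atom, nothing else in the molecule; no member has more than 9 non-hydrogen atoms.

The reactant is a vinylketene. C6 is the ketene carbon, doubly bonded to oxygen and to C8, and C8 is joined by a single bond to C5, which carries the alkene double bond to C1. The four reacting atoms therefore form an open chain, with C1 at one end and C6 at the other. Each new bond joins two atoms that flank a common neighbour in this chain: C5-C6 forms across C8, and C1-C8 forms across C5. In the same step, C5-C1 drops to a single bond and C8-C6 drops to a single bond. The product is a bicyclobutanone, in which one three-membered ring of C5, C6 and C8 and a second of C1, C5 and C8 share the bond between C5 and C8. C5 now bears its methyl group and three ring bonds, C8 its hydrogen and three ring bonds, C1 its two methyl groups and two ring bonds, and C6 the carbonyl oxygen and two ring bonds.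

Barriers from the minimum at the reactant end of the path, in electronic energy, in the gas phase, on geometries optimised at B3LYP-D3(BJ)/def2-SVP. 58.0 kcal/mol at M06-2X/def2-TZVP, 58.7 kcal/mol at ωB97M-V/def2-TZVP: this step's barrier moves by +0.7 kcal/mol between the two. The class's own record, 53 steps computed alike: a median move of -0.8 kcal/mol, eight of ten from -2.1 kcal/mol to +1.3 kcal/mol: this step lies inside that span. The class's median move, -0.8 kcal/mol, is smaller than the allowance, so it is the allowance that counts; the barrier at ωB97M-V/def2-TZVP of a next step computed alike is estimated by its barrier at M06-2X/def2-TZVP with the class's median added, give or take 2.1 kcal/mol: eight of ten or more of the counted steps lay inside. This step's own barriers, 58.0 kcal/mol at M06-2X/def2-TZVP and 58.7 kcal/mol at ωB97M-V/def2-TZVP, differ by 0.7 kcal/mol; the class's median added gives a sum of 57.2 kcal/mol, 1.5 kcal/mol away: within the allowance; on this step the median added makes the miss larger, not smaller. This step is one of the 53 steps counted.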